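Two new bonds to make in `Br[C:2]([CH:6]=[CH2:7])=[CH2:4].CO/[CH:8]=[CH:5]/C#N>>CO[C@H:8]1[CH2:4][C:2](Br)=[CH:6][CH2:7][C@@H:5]1C#N`: C7-C5 and C4-C8. The step drawn here, read from left to right, is a Diels-Alder reaction. Nothing is broken outright. C2-C4, C7-C6 and C5-C8 are double bonds as drawn, and each drops to a single bond. C6-C2 rises to a double bond.

Reading the partners: C4 and C7 are the two methylene ends of `[CH2:7]=[CH:6][C:2](=[CH2:4])Br`, and C2 carries the bromine. In `CO/[CH:8]=[CH:5]/C#N`, C5 carries the cyano group and C8 the methoxy group. All three groups stay on those atoms in `CO[C@H:8]1[CH2:4][C:2](Br)=[CH:6][CH2:7][C@@H:5]1C#N`, where C8, C4, C2, C6, C7 and C5 make up a ring of six carbon atoms.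

Now the geometry. The saddle point and the minima on both sides were optimised at B3LYP-D3(BJ)/def2-SVP. At that saddle point the reacting atoms form a ring of six atoms, and the shape is endo, with the cyano group as the reference group. Every other level in these notes is a single point on those geometries.

Open questions for me: how high is the barrier at the geometry's own level? What does each of the other levels give for this saddle point? What does the whole step come to at each level? And how far is each barrier from the geometry's own number?

Convention for these notes: energies are given in electronic energy at B3LYP-D3(BJ)/def2-SVP in the gas phase and a barrier is counted from the separated molecules, unless something else is named. My reference number from the calculation is a barrier that comes to 18.9 kcal/mol in electronic energy above the separated molecules at B3LYP-D3(BJ)/def2-SVP in the gas phase. Now the single points, one name at a time. The first of them gives a barrier that comes to 28.4 kcal/mol in electronic energy above the separated molecules at B3LYP/def2-SVP//B3LYP-D3(BJ)/def2-SVP in the gas phase. Changing the basis set in that name brings a barrier that comes to 27.7 kcal/mol in electronic energy above the separated molecules at B3LYP/6-31G(d)//B3LYP-D3(BJ)/def2-SVP in the gas phase. A new functional name on the original basis set brings a barrier that comes to 17.3 kcal/mol in electronic energy above the separated molecules at PBE0-D3(BJ)/def2-SVP//B3LYP-D3(BJ)/def2-SVP in the gas phase. The remaining level contributes a barrier that comes to 25.0 kcal/mol in electronic energy above the separated molecules at ωB97M-V/def2-TZVP//B3LYP-D3(BJ)/def2-SVP in the gas phase.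

Now the reaction energies, in the same order. The reference level gives a reaction energy of -39.7 kcal/mol in electronic energy between the separate, relaxed molecules of the two sides at B3LYP-D3(BJ)/def2-SVP in the gas phase. The first single point gives a reaction energy of -31.5 kcal/mol in electronic energy between the separate, relaxed molecules of the two sides at B3LYP/def2-SVP//B3LYP-D3(BJ)/def2-SVP in the gas phase. Its partner with the other basis set gives a reaction energy of -32.0 kcal/mol in electronic energy between the separate, relaxed molecules of the two sides at B3LYP/6-31G(d)//B3LYP-D3(BJ)/def2-SVP in the gas phase. Next comes a reaction energy of -49.3 kcal/mol in electronic energy between the separate, relaxed molecules of the two sides at PBE0-D3(BJ)/def2-SVP//B3LYP-D3(BJ)/def2-SVP in the gas phase. The remaining level closes the series with a reaction energy of -42.3 kcal/mol in electronic energy between the separate, relaxed molecules of the two sides at ωB97M-V/def2-TZVP//B3LYP-D3(BJ)/def2-SVP in the gas phase.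

That leaves the shifts in the barrier, again level by level. Starting with the first single point, in electronic energy in the gas phase, the change from B3LYP-D3(BJ)/def2-SVP to B3LYP/def2-SVP//B3LYP-D3(BJ)/def2-SVP raises the barrier, counted from the separated molecules, by 9.5 kcal/mol. With the other basis set, in electronic energy in the gas phase, the change from B3LYP-D3(BJ)/def2-SVP to B3LYP/6-31G(d)//B3LYP-D3(BJ)/def2-SVP raises the barrier, counted from the separated molecules, by 8.8 kcal/mol (this shift includes the effect of dropping the dispersion correction). Turning to the next functional name, in electronic energy in the gas phase, the change from B3LYP-D3(BJ)/def2-SVP to PBE0-D3(BJ)/def2-SVP//B3LYP-D3(BJ)/def2-SVP lowers the barrier, counted from the separated molecules, by 1.6 kcal/mol. And for the remaining level, in electronic energy in the gas phase, the change from B3LYP-D3(BJ)/def2-SVP to ωB97M-V/def2-TZVP//B3LYP-D3(BJ)/def2-SVP raises the barrier, counted from the separated molecules, by 6.1 kcal/mol.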